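The forecaster pictured a thermal loss of carbon monoxide from a five-membered cyclic dione. It reasoned that the remaining ring atoms should unfold into an acyl ketene. The forecaster argued that the step should be crossed on heating rather than only at very high temperature.

What do the structures themselves require? The reactant is `[O:1]=[C:9]1[O:4][C:10](c2ccccc2)=[C:2](C2OCCO2)[C:6]1=[O:7]`. Its ring holds O4, C9, C6, C2 and C10, with O1 on C9, O7 on C6, the phenyl group on C10 and the dioxolanyl group on C2. Two bonds of the ring break in the same step, O4-C9 and C9-C6, which leaves C9 and O1 as `[C-]#[O+]`. The other product is `[O:7]=[C:6]=[C:2]([C:10](=[O:4])c1ccccc1)C1OCCO1`. On the way there, O4-C10 rises to a double bond, C6-C2 rises to a double bond and C2-C10 drops to a single bond.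

And the two breaking bonds? The forecaster reasoned that the bond between the two carbonyl carbons should be the weaker one and should stretch the more. It expected O4-C9 to stretch less because the departing carbon should keep partial bonding to oxygen during the growth of the ketene and benzoyl systems. The forecaster concluded that the transition state should sit in the middle of the path, with both bonds stretched and the fragments still associated.

How far apart do the atoms move? The starting ring has an O4-C9 distance of 1.39 Å at the reactant end of the path and a C9-C6 distance of 1.55 Å. The optimised saddle point has an O4-C9 distance of 2.09 Å at the transition state. The forecast of 1.75 Å for O4-C9 came out 0.34 Å too short. The same structure has a C9-C6 distance of 2.13 Å. The forecast of 2.05 Å for C9-C6 came out 0.08 Å too short, which counts as a hit.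

Bond orders and charges come next, and by bond order is meant the Wiberg bond order in the IAO basis, by charge the IAO charge, at B3LYP-D3(BJ)/def2-SVP. The two breaking bonds show a bond order of 0.23 for O4-C9 at the transition state and a bond order of 0.32 for C9-C6. The three bonds to oxygen in the new carbonyl groups show a bond order of 1.58 for O4-C10, a bond order of 2.40 for C9-O1 and a bond order of 1.97 for C6-O7. The carbon backbone shows a bond order of 1.43 for C6-C2 and a bond order of 1.17 for C2-C10.

What happens to the charges on the atoms around the departing carbon? The calculation sets C9 with a charge of 0.47 e at the reactant end of the path beside C9 with a charge of 0.26 e at the transition state. The ring oxygen has O4 with a charge of -0.32 e at the reactant end of the path beside O4 with a charge of -0.41 e at the transition state. Its other neighbour has C6 with a charge of 0.29 e at the reactant end of the path beside C6 with a charge of 0.44 e at the transition state.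

Where on the path does the saddle point stand? Along the path the bonds change in one stage. O4-C9 has made 77% of its change in bond order at the transition state, and C9-C6 has made 64% of its change in bond order. The two breaking bonds have made 70% of their change in bond order on average. The blind forecast that the transition state would be central does not hold: this is a late transition state.

What does the step cost in energy? The level is PBE0-D3(BJ)/def2-SVP//B3LYP-D3(BJ)/def2-SVP in the gas phase and the energies are given in enthalpy, unless something else is named; a barrier is counted from the reactant at its lowest located minimum. Between the two sides, the calculation finds a 28.4 kcal/mol reaction energy in enthalpy between the separate, relaxed molecules of the two sides at PBE0-D3(BJ)/def2-SVP//B3LYP-D3(BJ)/def2-SVP in the gas phase.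

Does a surrounding solvent alter the climb? Going from the gas phase to the SMD (solvation model based on density) continuum model of acetonitrile at B3LYP-D3(BJ)/def2-SVP, in electronic energy, raises the barrier, counted from the reactant at its lowest located minimum, by 3.7 kcal/mol. Going from the gas phase to the SMD (solvation model based on density) continuum model of toluene at B3LYP-D3(BJ)/def2-SVP, in electronic energy, raises the barrier, counted from the reactant at its lowest located minimum, by 2.4 kcal/mol.

How high, then, is the barrier itself? On the geometries optimised at B3LYP-D3(BJ)/def2-SVP, the saddle point's and those of the minima on both sides, the barrier in enthalpy above the reactant at its lowest located minimum in the gas phase comes to 30.2 kcal/mol at B3LYP-D3(BJ)/def2-SVP, 31.9 kcal/mol at M06-2X/6-31G(d), 30.2 kcal/mol at M06-2X/def2-TZVP, 28.9 kcal/mol at ωB97M-V/def2-TZVP and 36.8 kcal/mol at PBE0-D3(BJ)/def2-SVP. The blind forecast of 31.0 kcal/mol for the barrier in enthalpy above the reactant at its lowest located minimum at PBE0-D3(BJ)/def2-SVP//B3LYP-D3(BJ)/def2-SVP in the gas phase came out 5.8 kcal/mol too low. For steps of this kind the more reliable ωB97M-V/def2-TZVP puts the reaction energy about 16 kcal/mol lower than PBE0-D3(BJ)/def2-SVP does, which would make it about +12 kcal/mol in enthalpy for this step.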